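From `C/[N:4]=[N+:3](\C)[N-:5]c1cccc(F)c1.Br[C:6]#[CH:2]>>C[N:4]1[N:3](C)[N:5](c2cccc(F)c2)[C:6](Br)=[CH:2]1`, the bonds to make are N4-C2 and N5-C6, and none is drawn as broken. As drawn, from left to right, this step is a 1,3-dipolar cycloaddition of an azimine to an alkyne.

The azimine `C/[N:4]=[N+:3](\C)[N-:5]c1cccc(F)c1` is an open chain of three nitrogens, with N3 in the middle. N3 carries a methyl group and the formal plus charge, and it is joined by a double bond to N4, which carries another methyl group. N5, at the other end of the chain, carries the formal minus charge and an aryl group: a phenyl ring with fluorine meta to the carbon bonded to N5. The alkyne `Br[C:6]#[CH:2]` has two carbons joined by a triple bond; C6 carries bromine and C2 carries hydrogen.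

On the product side, `C[N:4]1[N:3](C)[N:5](c2cccc(F)c2)[C:6](Br)=[CH:2]1` is one neutral molecule with a five-membered ring of three nitrogens and two carbons, in the order N4, N3, N5, C6, C2. The new N4-C2 bond joins the methyl-bearing end nitrogen to the hydrogen-bearing carbon, and the new N5-C6 bond joins the aryl-bearing nitrogen to the bromine-bearing carbon. N4-N3 drops to a single bond. C2-C6 is drawn as a double bond on this side, where the alkyne has a triple bond. The formal charges of the azimine are gone from the drawing: each of the three ring nitrogens is neutral, with three single bonds.

One set of geometries, optimised at B3LYP-D3(BJ)/def2-SVP, serves both levels; each reaction energy is taken between the separate, relaxed molecules of the two sides; the comparison is of electronic energies in the gas phase. This step's reaction energy reads -49.8 kcal/mol at B3LYP/def2-SVP and -58.8 kcal/mol at B3LYP-D3(BJ)/def2-SVP; the shift is -9.0 kcal/mol. Among the 413 steps counted for this class, the median shift is -8.1 kcal/mol and eight of ten fall between -9.8 kcal/mol and -6.8 kcal/mol; among those counted, this step lies inside that span. Given a further step of the class, its reaction energy at B3LYP/def2-SVP less 8.1 kcal/mol stands for the one at B3LYP-D3(BJ)/def2-SVP, usually to within 1.7 kcal/mol (how far the span above reaches from its median); that margin is on the change of level alone. On this step: -49.8 kcal/mol less 8.1 kcal/mol gives -57.9 kcal/mol, against -58.8 kcal/mol at B3LYP-D3(BJ)/def2-SVP; 0.9 kcal/mol apart, inside the margin.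

How often such an estimate holds was counted on some computed cases of the class; for further cases it may hold less often.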